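`[H]/[N:6]=[CH:1]/C(=C)[C:9](C)([NH2:2])[CH3:8]`

The bonds of this step change in a ring of six reacting atoms at the saddle point, C1, C8, C9, N2, H2 and N6, and the step is drawn as `[H]/[N:6]=[CH:1]/C(=C)[C:9](C)([NH2:2])[CH3:8]>>[H]/[N:2]=[C:9](\C)C(=C)[CH:1]([NH2:6])[CH3:8]`. This step is classed by the bonds that change in it: a carbon-carbon bond forms, a hydrogen-nitrogen bond forms, a carbon-carbon bond breaks, a hydrogen-nitrogen bond breaks, a carbon-nitrogen single bond becomes a double bond and a carbon-nitrogen double bond becomes a single bond; the other members are steps that start from one molecule, taken from two public data sets and computed anew, that share this pattern. In the steps of one class the same bonds change and the same ones share an atom; the members have at most 10 non-hydrogen atoms.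

The reactant is one open-chain molecule built on a central carbon that carries a methylene end and two neighbours. One neighbour is C1, the carbon of an imine: it bears one hydrogen and a double bond to N6, and N6 bears one hydrogen of its own. The other neighbour is C9, a carbon with four single bonds: beyond the central carbon it bears two methyl groups, one of them C8, and the amino nitrogen N2. N2 carries two hydrogens, one of them H2. Two bonds break and two form. C8-C9 breaks and C1-C8 forms. N2-H2 breaks and N6-H2 forms. C9-N2 rises to a double bond, and C1-N6 drops to a single bond. The product has its imine at C9 and its amino group at C1: C9 now bears N2, with one hydrogen on it, and one methyl group, and C1 bears its hydrogen, the methyl carbon C8 and N6 with two hydrogens.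

The two barriers told here count from the minimum at the reactant end of the path; in this class one molecule passes through the saddle point; all at B3LYP-D3(BJ)/def2-SVP, geometries and harmonic frequencies too, as an ideal gas at 298.15 K and 1 atm. A free energy of activation holds more than the electronic barrier: the changes in zero-point energy and thermal enthalpy, and the entropy change times minus the temperature. This step's barrier goes from 65.6 kcal/mol in electronic energy to 60.1 kcal/mol in free energy: by -5.5 kcal/mol. The entropy term alone comes to -0.8 kcal/mol: a single molecule keeps its translation and nearly all its rotation on the way to the saddle point. 39 steps of the class are counted: their median correction is -3.1 kcal/mol, and four of five run from -4.5 kcal/mol to -2.0 kcal/mol; this step's correction lies under that range. On a further step of the class take 3.1 kcal/mol off the electronic barrier and keep a margin of 1.4 kcal/mol: that held in at least four of five counted steps. Here: 65.6 kcal/mol less 3.1 kcal/mol leaves 62.5 kcal/mol, against 60.1 kcal/mol computed: 2.4 kcal/mol apart, outside the margin. With the geometries unchanged, a better level, ωB97M-V/def2-TZVP, gives this step an electronic barrier of 76.0 kcal/mol.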